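`[H]/N=[C:1](\[O:5][C:7]#N)[O:9]C`

The ring of atoms in which the bonds change has four members at the saddle point of this step, C1, O5, C7 and O9: `[H]/N=[C:1](\[O:5][C:7]#N)[O:9]C>>C[O:9][C:7]#N.N=[C:1]=[O:5]`. Sorted by what happens to the bonds, this step stands with steps that start from one molecule, from two public data sets, recomputed at one level, in which likewise a carbon-oxygen bond forms, two carbon-oxygen bonds break and a carbon-oxygen single bond becomes a double bond. The sorting looks at the changing bonds and at which of them share an atom, at nothing beyond in the molecule; the members hold up to 10 non-hydrogen atoms.

The reactant is a small open chain built round C1. That carbon carries three heteroatoms: a doubly bonded nitrogen with one hydrogen on it, and O5 and O9, each by a single bond. O9 bears a methyl group, which makes a methoxy group on C1. O5 bears C7, the carbon of a cyano group, and C7 has no other neighbour beyond O5 and its triply bonded nitrogen. O9 and C7 share no bond in the reactant; three bonds link them, through C1 and O5.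

One molecule enters the step and two leave it. O9-C7 forms and O5-C7 breaks, and in the same step C1-O9 breaks while C1-O5 rises to a double bond. New in the products is the methoxy group on C7, which gives methyl cyanate, and the double bond from C1 to O5, which gives isocyanic acid. In that second product C1 bears two double bonds, one to its nitrogen and one to O5, and O5 is a terminal oxygen.

Both barriers count from the minimum at the reactant end of the path, at B3LYP-D3(BJ)/def2-SVP, with geometries and harmonic frequencies of that level, as an ideal gas at 298.15 K and 1 atm; in this class one molecule passes through the saddle point. To the electronic barrier are added the changes in zero-point energy and thermal enthalpy and the entropy term, which is minus the temperature times the change in entropy. For this step the calculation gives 58.3 kcal/mol in electronic energy and 57.1 kcal/mol in free energy: its correction is -1.2 kcal/mol. In the 110 steps counted for this class the median correction is -2.1 kcal/mol, four in five from -3.4 kcal/mol to -0.9 kcal/mol; this step's correction lies inside that range. With only the electronic barrier of a further step in hand: take off 2.1 kcal/mol, keep 1.3 kcal/mol as margin; at least four of five counted steps lay inside. Checked on this step itself: 56.2 kcal/mol from the rule, 57.1 kcal/mol from the calculation, a distance of 0.9 kcal/mol, inside the margin.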